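`Clc1ccccc1[C:1]#[N+:5][O-:6].C[C:4]#[C:2]Br>>C[c:4]1[o:6][n:5][c:1](-c2ccccc2Cl)[c:2]1Br`

`C[Si](C)(C)[C:1]#[N+:5][O-:6].C[C:4]#[C:2]Br>>C[Si](C)(C)[c:1]1[n:5][o:6][c:4](C)[c:2]1Br`

The two reactions shown share their class: either one, taken from left to right as drawn, is a 1,3-dipolar cycloaddition of a nitrile oxide to an alkyne.

A single group separates the two reactions: C1 carries a 2-chlorophenyl group in the 2-chlorophenyl member and a trimethylsilyl group in the trimethylsilyl member. The left-hand side of each holds two molecules. One is the nitrile oxide, with C1 triple-bonded to N5 and N5 bonded to O6, a formal positive charge on N5 and a formal negative charge on O6. The other is the alkyne, with C2 triple-bonded to C4, bromine on C2 and a methyl group on C4. The right-hand side of each holds one molecule, a ring of five atoms that runs C1, N5, O6, C4, C2 and carries neither formal charge. Two bonds are new there: C1-C2 forms, and O6-C4 forms. The triple bonds C1-N5 and C2-C4 are gone, while each of these atom pairs remains joined within the ring. The changed group stands on C1 on both sides, directly on an atom whose bonds change. In the trimethylsilyl member silicon is the atom attached to C1, and it bears three methyl groups. In the 2-chlorophenyl member a carbon of the six-membered ring is attached to C1, and chlorine sits on the ring carbon next to it.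

What is compared throughout is the electronic reaction energy at B3LYP-D3(BJ)/def2-SVP; a difference of 1.0 kcal/mol or less is too close to call; above that, the lower reaction energy is the more negative or less positive one; one definition serves both members: right-hand side less left-hand side, taken between the separate, relaxed molecules of the two sides; in the solvent model no structure is relaxed again: reactants and products stand as optimised in the gas phase.

For the reaction energy in the gas phase the calculation returns -81.8 kcal/mol for the 2-chlorophenyl member and -71.9 kcal/mol for the trimethylsilyl member, so that the 2-chlorophenyl member lies 9.9 kcal/mol lower.

In a conductor-like polarizable continuum model of acetonitrile, -80.8 kcal/mol is computed as the reaction energy of the 2-chlorophenyl member, -70.4 kcal/mol as that of the trimethylsilyl member; the 2-chlorophenyl member's reaction energy is the lower of the two, by 10.4 kcal/mol.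

The trimethylsilyl member's reaction energy less the 2-chlorophenyl member's equals the energy of an exchange on paper, in which the trimethylsilyl member's reaction runs forwards and the 2-chlorophenyl member's backwards.

Between the gas phase and the conductor-like model of acetonitrile the shifts in reaction energy are +1.0 kcal/mol for the 2-chlorophenyl member, +1.5 kcal/mol for the trimethylsilyl member; the difference reads +9.9 kcal/mol in the gas phase and +10.4 kcal/mol in the conductor-like model of acetonitrile and so changes by 0.5 kcal/mol.

For this class the count runs over 245 pairs, which draw on 172 reactions: a pair's difference changes by a median of 0.4 kcal/mol, against 2.1 kcal/mol for a reaction energy alone, both as sizes; in eight pairs out of ten the change is 0.9 kcal/mol or less; 156 pairs can be ranked in the gas phase, and in the conductor-like model of acetonitrile the ranking is unchanged in 139, reversed in none and lost, as too close, in 17; this pair was itself counted for the class.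

In the case of one more pair from this class, carry the difference in the gas phase over unchanged; eight times out of ten the difference in the conductor-like model of acetonitrile lies within 0.9 kcal/mol of that; in 139 of the 156 ranked pairs the lower member stays the same; for a single reaction energy the median shift is 2.1 kcal/mol: at least twice a difference's 0.4 kcal/mol; the 0.9 kcal/mol reflects how the differences scatter, not how accurate the continuum model is.

The rule, applied to this pair, misses by 0.5 kcal/mol, within the 0.9 kcal/mol allowed; in the gas phase as in the conductor-like model of acetonitrile, the lower reaction energy belongs to the 2-chlorophenyl member.

How often such an estimate holds was counted on some computed cases of the class; for further cases it may hold less often.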